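Look at the reaction as drawn, and at what sits on and next to the reacting atoms: `COC(=O)[C:8]1=[C:3]([Si](C)(C)C)[CH2:2][N:6]=[N:9][CH2:4]1>>COC(=O)[C:8]([C:3]([Si](C)(C)C)=[CH2:2])=[CH2:4].[N:6]#[N:9]`. As drawn, from left to right, this step is a retro-Diels-Alder loss of dinitrogen from a 3,6-dihydropyridazine to a diene.

What do you see on the left? You have a six-membered ring of C8, C3, C2, N6, N9 and C4, with one double bond between the two nitrogens and another between C8 and C3. C8 carries the methyl ester group, and C3 carries the trimethylsilyl group. Each of these two carbons has a methylene neighbour in the ring: C2 on C3 and C4 on C8. These methylene carbons hold the nitrogens, C2 through N6 and C4 through N9.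

What is on the right? You have two separate molecules, the open-chain diene `[CH2:4]=[C:8]([C:3](=[CH2:2])[Si](C)(C)C)C(=O)OC` and dinitrogen `[N:6]#[N:9]`. Which bonds are gone? C2-N6 breaks, and C4-N9 breaks. Is there a new bond between atoms that were apart on the left? There is none: every change of the remaining bonds lies between atoms already joined. C2-C3 rises to a double bond, C8-C4 rises to a double bond, and C3-C8 drops to a single bond. N9-N6 rises to a triple bond. In the diene, C2 and C4 are the two methylene ends, and C3 and C8 are the inner carbons.

Reaction energies are differences between the separate, relaxed molecules of the two sides; only the level of the energy changes: the geometries are those of B3LYP-D3(BJ)/def2-SVP; the energies are electronic, in the gas phase. This step's reaction energy is -25.9 kcal/mol at B3LYP-D3(BJ)/def2-SVP and -32.4 kcal/mol at B3LYP-D3(BJ)/def2-TZVP; the shift is -6.5 kcal/mol. For this class (345 counted steps), the median shift is -6.1 kcal/mol and eight of ten fall between -6.6 kcal/mol and -5.5 kcal/mol; this step is among those counted and lies inside that span. For a further step in this class, the reaction energy at B3LYP-D3(BJ)/def2-TZVP is estimated as the one at B3LYP-D3(BJ)/def2-SVP less 6.1 kcal/mol; the margin is 0.6 kcal/mol (how far the span above reaches from its median); what the margin covers is the shift's spread among the counted steps, not the error of either level. For this step the rule yields -25.9 kcal/mol less 6.1 kcal/mol, that is -32.0 kcal/mol; the value computed at B3LYP-D3(BJ)/def2-TZVP is -32.4 kcal/mol, 0.4 kcal/mol away, inside the margin.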